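How high is the barrier when the amide group of this molecule turns about its central bond? The exam answer starts from the drawing: `c1ccc([C@H]2C[C@H:1]2[C:7](=[O:2])[NH:3][c:4]2[cH:5]nn(Cc3ccc(cc3)F)c2)cc1`

The step is a rotation around the bond from carbon to nitrogen in an N-aryl amide.

The axis is C7-N3, and each end of it carries a pair of groups. The carbonyl carbon C7 holds O2 and C1, a cyclopropane carbon, and the next carbon of that ring bears a phenyl group. N3 holds H3 and C4, a carbon of a pyrazole ring. C5 is the ring carbon beside C4, and a ring nitrogen further round carries a benzyl group with fluorine on its far ring position.

Structures and energies come from a neural network potential named OrbMol v2.

The drawing gives the bonds and leaves the shape open. Which neighbour of N3 faces O2 at each end of the motion? Does C7-N3 stretch during the turn? Does N3 fold into a pyramid? Do C7-O2 and C7-C1 respond? Does the pyrazole ring keep its place against the amide plane? How far apart do the two ends lie?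

The geometry takes these questions in order. C4 and H3 trade places: C4 is on the side of O2 in the starting form, H3 in the final form. The torsion O2-C7-N3-H3 reads 55° at the top of the barrier, against about -170° in the starting form and about 0° in the final form. The dihedral angle O2-C7-N3-C4 passes from about -10° through -67° at the top of the barrier to about -175°. At the top of the barrier C4 and H3 straddle the carbonyl plane and lean toward O2. C7-N3 is 1.36 Å in the starting form, 1.45 Å at the top of the barrier and 1.37 Å in the final form. At the top of the barrier the sum of the three bond angles at N3 comes to about 330°; it is 358° in the starting form and 359° in the final form. C7-O2 goes from 1.22 Å in the starting form to 1.20 Å at the top of the barrier and to 1.22 Å in the final form. At the top of the barrier C7-C1 comes to 1.48 Å; it is 1.50 Å in the starting form and 1.50 Å in the final form. N3-C4 turns as well on the way. The tilt about N3-C4, counted from flat, reads about 5° at the top of the barrier, against about 10° in the starting form and about 90° in the final form.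

The measure is gas-phase electronic energy, from the first minimum, except where stated.

The answer to the opening question is a barrier of 15.6 kcal/mol in electronic energy.

The barrier rests on one starting conformer.

The same step carries a barrier of 15.8 kcal/mol in free energy (298 K, one atmosphere, low modes after Grimme).

OrbMol v2 approximates ωB97M-V/def2-TZVPD.

Counted from the start, the final form is 3.2 kcal/mol higher in electronic energy. The step in reverse has a return barrier of 12.4 kcal/mol in electronic energy. In free energy at 298 K the end lies at 4.1 kcal/mol against the start.

Only one of the two paths over the top was calculated.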